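Student: What changes in each step of this chain of two computed steps on acetic acid and propane, and how high do its saddle points stand?

Tutor: Begin with the drawings. The first side holds two molecules, `CC(=O)O` and `CCC`. With labels on the atoms that take part they are written `O[C:10](=[O:9])[CH3:8]` and `C[CH2:6][CH3:4]`. In the acid, C10 is the carboxyl carbon. It is doubly bonded to O9, and it bears a hydroxyl group and the methyl carbon C8. In propane, C6 is the middle carbon and bears Ha. Its neighbour C4 is a methyl carbon, and one of the hydrogens on it is H4. The alkane brings two hydrogens on neighbouring carbons, and the acid brings a carbon-oxygen double bond. What does the opening step do with them? In step 1 C10-H4 and O9-Ha form and H4-C4 and Ha-C6 break.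

That gives the second side, `C=CC` and `CC(O)O`, with labels `C[CH:6]=[CH2:4]` and `O[CH:10]([OH:9])[CH3:8]`. Read off them what has changed. In the three-carbon molecule C4 is without H4 and C6 is without Ha, and between C6 and C4 the drawing has a double bond. This is propene. In the other molecule C10 has four single bonds: to the former H4, to O9, to the hydroxyl group it had, and to C8. O9 bears Ha. One carbon holds two hydroxyl groups, a methyl group and a hydrogen.

Now the picture between the two sides. At the saddle point the reacting atoms form a ring of six atoms: C10, O9, Ha, C6, C4 and H4. How far has each of the four bonds come there? The optimised structure has lengths of 1.28 Å for C10-H4 and 1.21 Å for O9-Ha and 1.43 Å for H4-C4 and 1.38 Å for Ha-C6 at the saddle point of step 1. A word on the measures that come next: charges are IAO charges and bond orders are Wiberg bond orders in the IAO basis, at B3LYP-D3(BJ)/def2-SVP on the data set's geometries. For the two forming bonds the calculation finds a bond order of 0.53 for C10-H4 at the saddle point of step 1 and a bond order of 0.47 for O9-Ha. The two breaking bonds come with a bond order of 0.41 for H4-C4 and a bond order of 0.41 for Ha-C6. The remaining two bonds of the ring have a bond order of 1.37 for C6-C4 and a bond order of 1.26 for C10-O9.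

How high does this saddle point stand? A barrier counts from the side before its step, each molecule optimised on its own, and stands, like every energy here, at B3LYP-D3/TZVP in the gas phase; all are electronic energies, without zero-point or thermal corrections. The RGD1 data set reports no path followed from any of these saddle points at a DFT level: it tied each to its reaction by a trained classifier; the energies, at B3LYP-D3/TZVP, are the set's; the bond orders and charges, at B3LYP-D3(BJ)/def2-SVP on its geometries, are ours. This double hydrogen transfer has a barrier of 57.4 kcal/mol for step 1. Its two sides are set apart by a reaction energy of 28.2 kcal/mol for step 1.

Before we turn to the next step, a word on the labels. An atom keeps its label through the whole chain. Among like atoms of a molecule, which one carries a label on is our convention, no finding.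

Look at the second side with the next step in mind. In the molecule with two hydroxyl groups, C10 is bonded to the methyl carbon C8 and to O9, and O9 bears Ha. In propene, C6 and C4 share the double bond. What does the second step change among these six atoms? In step 2 Ha-C4 and C8-C6 form and O9-Ha and C10-C8 break.

That gives the third side, `O=CO` and `CC(C)C`, with labels `O[CH:10]=[O:9]` and `C[CH:6]([CH3:8])[CH3:4]`. In the hydrocarbon, C6 bears C8 as a methyl group, and C4, with Ha on it, is a methyl group as well. With the methyl group that C6 had in propene, three methyl groups stand on C6, and between C6 and C4 the drawing has a single bond. This is isobutane. In the other molecule C10 is without C8 and O9 is without Ha. C10 bears the former H4 and a hydroxyl group and is doubly bonded to O9. This is formic acid.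

Here too the reacting atoms form a ring of six atoms at the saddle point: C10, O9, Ha, C4, C6 and C8. What do the four bonds look like in that picture? The computed geometry shows lengths of 1.16 Å for Ha-C4 and 2.45 Å for C8-C6 and 1.60 Å for O9-Ha and 2.00 Å for C10-C8 at the saddle point of step 2. The forming bonds have a bond order of 0.70 for Ha-C4 and a bond order of 0.33 for C8-C6. The breaking bonds have a bond order of 0.18 for O9-Ha and a bond order of 0.55 for C10-C8. Around the rest of the ring stand a bond order of 1.43 for C10-O9 and a bond order of 1.24 for C6-C4. In energy, the second step comes with a barrier of 71.6 kcal/mol for step 2. Between its two sides there is a reaction energy of -23.0 kcal/mol for step 2. The other direction has a reverse barrier of 94.6 kcal/mol for step 2.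

With the last side reached, the labels can be compared across the whole chain. From the first structure to the last, by the labels: C10-H4, Ha-C4 and C8-C6 are there at the end and were not at the start; H4-C4, Ha-C6 and C10-C8 were there at the start and are not at the end; O9-Ha forms and breaks again on the way.

Now the energies of the chain as a whole. No number here says that a molecule would take this road. Each step stands in the data set as an entry of its own, and we have laid them end to end: one entry's product side is the next entry's reactant side, and its energies in the two entries agree within 0.05 kcal/mol.

The first group of numbers is about height: which barrier and which rise stand out, and where the top of this road is. The largest barrier is step 2's, 71.6 kcal/mol; the largest rise, 99.8 kcal/mol, runs from the starting molecules to step 2's saddle point; both end at that saddle point: judged by electronic energy, no step of this chain is called the slowest. From the starting molecules to the saddle point of step 2 this chain rises by 99.8 kcal/mol: the largest rise from any of its points to a later saddle point. No point of this chain lies higher than the saddle point of step 2, 99.8 kcal/mol above the starting molecules.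

The second group is about the sides: where the last one lies, how the top is built up from the middle side, and what surrounds that middle side. This chain ends 5.2 kcal/mol above the starting molecules. The products of step 1 lie 28.2 kcal/mol above the starting molecules; step 2's barrier is 71.6 kcal/mol; so its saddle point lies 99.8 kcal/mol above the starting molecules. The way on from the products of step 1, 71.6 kcal/mol to get over step 2's saddle point, is higher than the way back, 29.2 kcal/mol to get over step 1's.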